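What does swapping the cyanomethyl groups for cyano groups do to this reaction at sulfur?

In `C1C[C:1](=[O+:3][O-:4])C1.N#CC(C#N)[SH:9]>>N#CC(C#N)[S:9][C:1]1([O:3][OH:4])CCC1` the bonds to make are C1-S9 and O4-H9, and the bond to break is S9-H9. S9 joins the ring carbon C1, H9 passes from S9 to the terminal oxygen O4, and C1-O3 drops to a single bond, all in the same step. That drawing is the cyano member, with the partner `N#CC([SH:9])C#N`. The cyanomethyl member has the partner `N#CCC([SH:9])CC#N` and meets the same `[O-][O+]=C1CCC1`. In each member the carbon bonded to S9 bears two of these groups, and a cyanomethyl group puts a methylene between that carbon and its nitrile. The change sits next to S9, an atom that gains one bond and loses another.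

Two things are open. What happens to the barrier, and which of the changing bonds looks different at the transition state?

The setting, unless another is named: electronic energy, ωB97M-V/def2-TZVP//B3LYP-D3(BJ)/def2-SVP, the gas phase, with a barrier measured from the separated molecules. In the calculation, going from the cyanomethyl member to the cyano member lowers the barrier in electronic energy above the separated molecules at ωB97M-V/def2-TZVP//B3LYP-D3(BJ)/def2-SVP in the gas phase by 3.5 kcal/mol, from -11.0 kcal/mol to -14.5 kcal/mol.

Now the two transition states. The charges are IAO charges and the bond orders are of Wiberg's kind, in the IAO basis, at B3LYP-D3(BJ)/def2-SVP. How far along the path does each member stand? The transition state is early in both members.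

The carbon that carries the groups is bonded to S9. The bond to ask about next is S9-H9, the one that breaks. The optimised structures answer that S9-H9 at the transition state of the cyano member, 1.73 Å, is longer than that bond at the transition state of the cyanomethyl member, 1.56 Å. H9 is on its way to O4, and for this bond O4-H9 at the transition state of the cyano member, 1.15 Å, is shorter than that bond at the transition state of the cyanomethyl member, 1.32 Å. What about the new bond at the ring carbon? Here C1-S9 at the transition state of the cyano member, 3.23 Å, is longer than that bond at the transition state of the cyanomethyl member, 2.99 Å.

Within each member, how do the bonds stand against one another? At the transition state of the cyano member, C1-S9 is less advanced than O4-H9, and S9-H9 is further along than C1-S9 at the transition state of the cyano member. At the transition state of the cyanomethyl member, O4-H9 and S9-H9 are about equally far along.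

Now look at the charges on the reacting atoms. For the sulfur and the hydrogen it leaves, the charge on S9 at the transition state of the cyano member, -0.32 e, is more negative than that at the transition state of the cyanomethyl member, -0.27 e, and the charge on H9 at the transition state of the cyano member, 0.24 e, is more positive than that at the transition state of the cyanomethyl member, 0.18 e. At the two atoms that receive new bonds, the charge on O4 at the transition state of the cyanomethyl member, -0.40 e, is more negative than that at the transition state of the cyano member, -0.35 e, and the charge on C1 at the transition state of the cyanomethyl member, 0.37 e, is more negative than that at the transition state of the cyano member, 0.40 e.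

Where does each step end? The cyano member gives `N#CC(C#N)SC1(OO)CCC1` and the cyanomethyl member gives `N#CCC(CC#N)SC1(OO)CCC1`. For these products, the reaction energy in electronic energy between the separate, relaxed molecules of the two sides at ωB97M-V/def2-TZVP//B3LYP-D3(BJ)/def2-SVP in the gas phase for the cyanomethyl member, -51.1 kcal/mol, is higher than that for the cyano member, -52.3 kcal/mol.

The geometry's own level can be set beside this: the barrier in electronic energy above the separated molecules at B3LYP-D3(BJ)/def2-SVP in the gas phase for the cyano member, -17.6 kcal/mol, is lower than that for the cyanomethyl member, -16.0 kcal/mol.

Does the barrier go along with the S9-H9 distance at the transition state?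

In this pair the lower barrier in electronic energy above the separated molecules at ωB97M-V/def2-TZVP//B3LYP-D3(BJ)/def2-SVP in the gas phase goes with the longer S9-H9 distance at the transition state.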